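Start with the drawing. In `[O:6]=[C:7]=CCl` the end carbon carries one chlorine and one hydrogen and is double-bonded to C7, the central ketene carbon, which is double-bonded to O6. In `C[C:2](Cl)=[C:8]=O` the end carbon C2 carries a chlorine and a methyl group and is double-bonded to C8, which holds the other oxygen. So C2 and C8 are the double-bonded pair of one ketene, and C7 and O6 the double-bonded pair of the other.

In `C[C@:2]1(Cl)[C:8](=O)[O:6]/[C:7]1=C\Cl`, C2 is bonded to C7 and to C8, and O6 links C7 with C8, so a ring of four atoms closes. C2 keeps its chlorine and its methyl group, C8 keeps its outer oxygen, and C7 stays double-bonded to the carbon with the chlorine and the hydrogen, now outside the ring. C2-C7 and C8-O6 are the two new bonds. C2-C8 drops to a single bond, and C7-O6 drops to a single bond.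

The step drawn here, read from left to right, is a [2+2] cycloaddition of two ketenes to a 4-alkylidene beta-lactone (the diketene type).

The saddle point and the minima on both sides were optimised at B3LYP-D3(BJ)/def2-SVP in the gas phase, and every other level here is a single point on those geometries. How high does the saddle point stand above the two ketenes? How far does that number differ from level to level, and what happens to the reaction energy?

Barriers are counted from the separated molecules; unless something else is named they are given in electronic energy, in the gas phase, at B3LYP-D3(BJ)/def2-SVP. From the optimised structures, the calculation arrives at a barrier in electronic energy above the separated molecules at B3LYP-D3(BJ)/def2-SVP in the gas phase that comes to 8.8 kcal/mol. For the whole step, from the two ketenes to the ring, it has a reaction energy of -38.9 kcal/mol in electronic energy between the separate, relaxed molecules of the two sides at B3LYP-D3(BJ)/def2-SVP in the gas phase.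

Now the single points, one basis set after the other. What does the saddle point cost with the first of these?

The answer is a barrier in electronic energy above the separated molecules at M06-2X/6-31G(d)//B3LYP-D3(BJ)/def2-SVP in the gas phase that comes to 11.0 kcal/mol. The whole step comes with a reaction energy of -43.9 kcal/mol in electronic energy between the separate, relaxed molecules of the two sides at M06-2X/6-31G(d)//B3LYP-D3(BJ)/def2-SVP in the gas phase. Set against B3LYP-D3(BJ)/def2-SVP, M06-2X/6-31G(d)//B3LYP-D3(BJ)/def2-SVP raises the barrier, counted from the separated molecules, by 2.3 kcal/mol, both in electronic energy in the gas phase.

And with the second? The saddle point stands at a barrier in electronic energy above the separated molecules at M06-2X/6-311+G(d,p)//B3LYP-D3(BJ)/def2-SVP in the gas phase that comes to 10.7 kcal/mol. For the whole step there is a reaction energy of -38.7 kcal/mol in electronic energy between the separate, relaxed molecules of the two sides at M06-2X/6-311+G(d,p)//B3LYP-D3(BJ)/def2-SVP in the gas phase. Set against B3LYP-D3(BJ)/def2-SVP, M06-2X/6-311+G(d,p)//B3LYP-D3(BJ)/def2-SVP raises the barrier, counted from the separated molecules, by 1.9 kcal/mol, both in electronic energy in the gas phase.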